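`C/[NH+:6]=[C-:1]/[CH2:3][C:7](=O)O`

A carboxylic acid group sits on the methylene carbon C3, and C3 is bonded to C1, a carbon with a formal negative charge that is doubly bonded to the positively charged nitrogen N6, which carries a methyl group and a hydrogen: `C/[NH+:6]=[C-:1]/[CH2:3][C:7](=O)O>>C[NH:6][C:1]([C:7](=O)O)=[CH2:3]`. In this step, as in every member of its class, a carbon-carbon bond forms, a carbon-carbon bond breaks, a carbon-carbon single bond becomes a double bond and a carbon-nitrogen double bond becomes a single bond; the members are steps that start from one molecule, all from a public data set and recomputed here. In the steps of one class the same bonds change and the same ones share an atom; the members have at most 9 non-hydrogen atoms. The reactant is an open chain that runs from the methyl group through N6, C1 and C3 to C7, and its two formal charges stand on the neighbouring atoms N6 and C1. C1 has two neighbours and bears no hydrogen. C3 bears two hydrogens and links C1 to C7. C7 is the carbon of the acid group: it bears a carbonyl oxygen and a hydroxyl group, and its one bond to the chain runs to C3. In this step the acid group changes its carbon. C7-C3 breaks and C7-C1 forms, while N6-C1 drops to a single bond and C1-C3 rises to a double bond. At the saddle point C1, C3 and C7 form a three-membered ring, and N6 lies outside it. The product carries no formal charge. C1 now bears the acid group, the amine nitrogen N6 and the terminal methylene carbon C3, whose remaining bonds go to its two hydrogens. Both barriers count from the minimum at the reactant end of the path, at B3LYP-D3(BJ)/def2-SVP, with geometries and harmonic frequencies of that level, as an ideal gas at 298.15 K and 1 atm; in this class one molecule passes through the saddle point. A Gibbs free energy of activation adds to the electronic barrier the changes in zero-point energy, thermal enthalpy and, times minus the temperature, entropy. -0.9 kcal/mol: that is the correction of this step, whose barrier is 29.0 kcal/mol in electronic energy and 28.1 kcal/mol in free energy. Among 114 steps of this class the correction runs from -2.2 kcal/mol to -0.5 kcal/mol in four cases of five, with -1.3 kcal/mol as its median; the step told here lies inside that range. The rule to carry over: electronic barrier less 1.3 kcal/mol gives the barrier in free energy, within 0.9 kcal/mol for at least four in five counted steps. For this step the median correction gives 27.7 kcal/mol, the computed barrier 28.1 kcal/mol: a gap of 0.4 kcal/mol, inside the margin.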